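`CC(=O)[N-:5]/[N+:7](C)=[N:3]/C(F)(F)F.FC(F)(F)[C:4]#[CH:6]`

Before any number, what can be read off the drawings? The three-nitrogen reactant `CC(=O)[N-:5]/[N+:7](C)=[N:3]/C(F)(F)F` is common to both members: an acetyl group sits on N5, a methyl group on N7 and a trifluoromethyl group on N3. The alkyne carries a hydrogen on C6 and the varied group on C4: trifluoromethyl in `[CH:6]#[C:4]C(F)(F)F`, methyl in `[CH:6]#[C:4]C`. Two bonds form, N3-C4 and N5-C6, and a ring of five atoms closes. The varied group therefore sits directly on C4, one end of the new bond N3-C4, and the trifluoromethyl group on N3 sits at the other end.

What should such a change do to the barrier? The forecaster reasoned that the acetyl group and the trifluoromethyl group would make the three-nitrogen reactant electron-poor at both ends. It reasoned that such a reactant would need an alkyne able to donate density. A methyl group on C4 was thought to be a weak donor that would improve this match. A trifluoromethyl group on C4 was expected to pull density from the triple bond and weaken the orbital interaction that builds the new bonds. The forecaster also expected the two trifluoromethyl groups to repel each other on adjacent ring atoms. The forecaster concluded that the methyl member would have the lower barrier; it guessed the size of the gap as well.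

Unless something else is named, an energy here is an electronic energy at ωB97M-V/def2-TZVP on geometries from B3LYP-D3(BJ)/def2-SVP in the gas phase, and a barrier is counted from the separated molecules. The blind forecast that the methyl member would have the lower barrier does not hold: the barrier in electronic energy above the separated molecules at ωB97M-V/def2-TZVP//B3LYP-D3(BJ)/def2-SVP in the gas phase for the trifluoromethyl member, 11.6 kcal/mol, is lower than that for the methyl member, 14.0 kcal/mol. As for the gap, the blind forecast of 3.0 kcal/mol for the gap by which the methyl member would lie below the other, both barriers taken in electronic energy above the separated molecules at ωB97M-V/def2-TZVP//B3LYP-D3(BJ)/def2-SVP in the gas phase, came out 5.4 kcal/mol too large. With the group on C4 changed from methyl to trifluoromethyl, the barrier in electronic energy above the separated molecules at ωB97M-V/def2-TZVP//B3LYP-D3(BJ)/def2-SVP in the gas phase of the trifluoromethyl member lies 2.4 kcal/mol below that of the methyl member. How far does this hang on the method? The barrier in electronic energy above the separated molecules at B3LYP-D3(BJ)/def2-SVP in the gas phase for the methyl member, 7.3 kcal/mol, is higher than that for the trifluoromethyl member, 5.6 kcal/mol.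

What has to be known next is how each transition state is built. By bond order is meant the Wiberg bond order in the IAO basis, by charge the IAO charge, at B3LYP-D3(BJ)/def2-SVP. How far have the forming bonds come in each member? The two members are about the same in the share of its change in bond order that N3-C4 has made, the share of its change in bond order that N5-C6 has made and the charge on N5, all at the transition state. Within the trifluoromethyl member, how do the two forming bonds stand against each other? At the transition state of the trifluoromethyl member, N5-C6 and N3-C4 are about equally far along. And where on the path do the transition states lie? The transition state is early in both members. Where does the step end in each member? The reaction energy in electronic energy between the separate, relaxed molecules of the two sides at ωB97M-V/def2-TZVP//B3LYP-D3(BJ)/def2-SVP in the gas phase for the methyl member, -62.2 kcal/mol, is higher than that for the trifluoromethyl member, -68.9 kcal/mol.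

That leaves the charges on three reacting atoms. What does N3 carry? The charge on N3 at the transition state of the methyl member, -0.32 e, is more negative than that at the transition state of the trifluoromethyl member, -0.29 e. And C4, the atom bearing the varied group? The charge on C4 at the transition state of the trifluoromethyl member, -0.09 e, is more negative than that at the transition state of the methyl member, 0.01 e. What of C6, the alkyne carbon with the hydrogen? The charge on C6 at the transition state of the trifluoromethyl member, -0.13 e, is more positive than that at the transition state of the methyl member, -0.20 e. Does the charge on C6 go along with the barrier here?

In this pair the lower barrier in electronic energy above the separated molecules at ωB97M-V/def2-TZVP//B3LYP-D3(BJ)/def2-SVP in the gas phase goes with the less negative charge on C6 at the transition state.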